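`C1CC12[CH:1]=[CH:3][CH:9]=[CH:5]2.C[C:8](c1ccccc1)=[S:6]>>C[C@@:8]1(c2ccccc2)[C@@H:1]2C3(CC3)[C@@H:5]([CH:9]=[CH:3]2)[S:6]1`

`C1CC12[CH:1]=[CH:3][CH:9]=[CH:5]2.C[C:8](c1ccco1)=[S:6]>>C[C@@:8]1(c2ccco2)[C@@H:1]2C3(CC3)[C@@H:5]([CH:9]=[CH:3]2)[S:6]1`

The pair shown is made of two reactions of a single class: each time, from left to right as drawn, a hetero-Diels-Alder reaction of a diene with a thiocarbonyl compound.

Same in both: one molecule on the left-hand side is the spiro diene, a five-membered carbon ring with double bonds C1-C3 and C9-C5, whose fifth ring atom also belongs to a three-membered ring. The other molecule on that side carries a carbon-sulfur double bond, C8-S6, with a methyl group on C8. The right-hand side of each reaction is a single bicyclic molecule made from the two.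

Bond changes, the same for both members: C1-C8 forms and C5-S6 forms, which makes two new bonds. C1-C3 drops to a single bond, C9-C5 drops to a single bond, and C8-S6 drops to a single bond. C3-C9 rises to a double bond. C8 and S6 now bridge C1 and C5, which closes a six-membered ring through C3 and C9 and a five-membered ring through the spiro carbon.

The one changed group: the phenyl member has a phenyl ring, and the 2-furyl member has a 2-furyl ring, bonded through the ring carbon next to its oxygen. On the left-hand side this group stands on C8, directly on an atom whose bonds change. On the right-hand side C8 carries it too, now as a ring carbon with four single bonds: to S6, to C1, to the methyl group and to the changed group.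

Lower means further towards the negative; at 1.0 kcal/mol or less apart, two reaction energies are too close to call; the same structures, those optimised at B3LYP-D3(BJ)/def2-SVP, are used at both levels; either member's reaction energy is a difference between the separate, relaxed molecules of the two sides: right-hand side less left-hand side; the reaction energies compared are electronic ones, for the gas phase.

At B3LYP-D3(BJ)/def2-SVP, -18.7 kcal/mol is computed as the reaction energy of the phenyl member, -17.0 kcal/mol as that of the 2-furyl member; the difference comes to 1.7 kcal/mol, and the lower value belongs to the phenyl member.

The phenyl member has a reaction energy of -13.1 kcal/mol at B3LYP-D3(BJ)/def2-TZVP, the 2-furyl member one of -11.1 kcal/mol, so that the phenyl member lies 2.0 kcal/mol lower.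

The 2-furyl member's reaction energy less the phenyl member's equals the energy of an exchange on paper, in which the 2-furyl member's reaction runs forwards and the phenyl member's backwards.

The phenyl member's reaction energy shifts by +5.6 kcal/mol between B3LYP-D3(BJ)/def2-SVP and B3LYP-D3(BJ)/def2-TZVP; the 2-furyl member's shifts by +5.9 kcal/mol; that takes the difference from +1.7 kcal/mol to +2.0 kcal/mol: a change of 0.3 kcal/mol.

From 54 reactions of this class 32 pairs were formed and counted: signs aside, the median is 5.3 kcal/mol for a reaction energy's shift and 0.2 kcal/mol for a difference's change, and 0.5 kcal/mol bounds the change in eight pairs out of ten; ranking is possible at B3LYP-D3(BJ)/def2-SVP for 26 pairs: at B3LYP-D3(BJ)/def2-TZVP the ranking comes out the same in 25, opposite in none, too close to call in 1; this pair was itself counted for the class.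

Looking ahead to the next pair of this class, no correction is applied: the difference at B3LYP-D3(BJ)/def2-SVP is taken over at B3LYP-D3(BJ)/def2-TZVP, and eight times out of ten that misses by 0.5 kcal/mol or less; the ranking is kept in 25 of 26 ranked pairs; for a single reaction energy the median shift is 5.3 kcal/mol: at least twice a difference's 0.2 kcal/mol; what is measured is the change of level, not the error of either level.

The rule, applied to this pair, misses by 0.3 kcal/mol, within the 0.5 kcal/mol allowed; at B3LYP-D3(BJ)/def2-SVP as at B3LYP-D3(BJ)/def2-TZVP, the lower reaction energy belongs to the phenyl member.

How often such an estimate holds was counted on some computed cases of the class; for further cases it may hold less often.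

On the same geometries the more reliable ωB97M-V/def2-TZVP gives reaction energies of -23.2 kcal/mol for the phenyl member and -22.6 kcal/mol for the 2-furyl member. By those values the two reaction energies are too close to rank.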